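Which ring do the bonds change in? It has five atoms, and the step as drawn labels each of them: `[N-:5]=[N+:4]=[O:3].CC(=O)[C:6]#[C:7]C(C)(C)C>>CC(=O)[c:6]1[o:3][n:4][n:5][c:7]1C(C)(C)C`.

The step drawn here, read from left to right, is a 1,3-dipolar cycloaddition of nitrous oxide to an alkyne.

What are the two molecules on the reactant side? The first, `[N-:5]=[N+:4]=[O:3]`, is a chain of three atoms, N5, N4 and O3, written with two double bonds, a formal negative charge on N5 and a formal positive charge on N4. The second, `CC(=O)[C:6]#[C:7]C(C)(C)C`, is an alkyne whose triple bond joins C6 and C7.

What stands at the reacting carbons? C6 bears an acetyl group, attached through its carbonyl carbon. C7 bears a tert-butyl group, attached through its quaternary carbon.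

What stands on the product side? One molecule, `CC(=O)[c:6]1[o:3][n:4][n:5][c:7]1C(C)(C)C`, in which the chain and the two alkyne carbons make up the ring. The formal charges on N4 and N5 are gone.

Which bonds are new? Two: O3-C6 forms and N5-C7 forms. The oxygen end of the chain is now joined to the carbon with the acetyl group, and the nitrogen end to the carbon with the tert-butyl group.

Which bonds are gone? No bond breaks outright. The triple bond between C6 and C7 is lost, and C6-C7 stands as a ring bond. O3-N4 and N4-N5, drawn double in the chain, are ring bonds on the product side.

The two reaction energies told here are taken between the separate, relaxed molecules of the two sides, as the product side's energy less the reactant side's; in this class two molecules become one; energies, geometries and harmonic frequencies alike come from B3LYP-D3(BJ)/def2-SVP, gas phase; 298.15 K, every species an ideal gas at 1 atm. In electronic energy the reaction energy is -45.6 kcal/mol, in free energy -27.8 kcal/mol: this step's correction comes to +17.8 kcal/mol. The entropy term alone comes to +15.9 kcal/mol: the product is one molecule where two moved and turned freely, and that motion is now vibration; beside the entropy term stands +1.9 kcal/mol of zero-point energy and thermal enthalpy.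

Over 22,021 computed steps of every class in which two molecules become one (up to 28 non-hydrogen atoms), around a median of +18.1 kcal/mol, four in five of the corrections lie from +16.1 kcal/mol to +19.7 kcal/mol; for a step whose class is not counted, that gives: electronic reaction energy plus 18.1 kcal/mol, margin 2.0 kcal/mol. That margin comes from the classes counted, most of them cycloadditions, and does not hold for every class: many steps that join two molecules add only about 15 kcal/mol. Set apart as this class, 56 counted steps show a median correction of +15.6 kcal/mol, with +14.5 kcal/mol to +16.6 kcal/mol for four in five; this step lies over that range. On a further step of the class the estimate of the reaction energy in free energy is its electronic reaction energy plus 15.6 kcal/mol, give or take 1.1 kcal/mol, that range's farthest reach from its median; both margins are on the correction between the two kinds of energy, neither on the level's own error.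

Worked on this step, the rule by the count of molecules gives -27.5 kcal/mol; computed: -27.8 kcal/mol; 0.3 kcal/mol apart, inside the count's margin of 2.0 kcal/mol. The class's rule on this step: -45.6 kcal/mol plus 15.6 kcal/mol gives -30.0 kcal/mol, 2.2 kcal/mol from the computed -27.8 kcal/mol, outside the class's margin of 1.1 kcal/mol; of the two the rule by the count of molecules lands nearer.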